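On the board we have the whole step: `[CH2:9]=[CH:8][CH:6]=[CH2:5].Fc1ccc(C[CH:4]=[O:7])cc1>>Fc1ccc(C[C@H:4]2[CH2:9][CH:8]=[CH:6][CH2:5][O:7]2)cc1`.

The forecaster reasoned that the polar carbon-oxygen double bond would make the two new bonds differ in kind. The step drawn here, read from left to right, is a hetero-Diels-Alder reaction of a diene with a heterodienophile. Partner A is `[CH2:9]=[CH:8][CH:6]=[CH2:5]`, which bears C5, C6, C8 and C9, and partner B is `[O:7]=[CH:4]Cc1ccc(F)cc1`, which bears C4 and O7.

Let us read the drawing before we go on. In partner A the four carbons run C9, C8, C6, C5 in a chain, with double bonds at C9-C8 and C6-C5 and a single bond between C8 and C6. In partner B the aldehyde carbon C4 carries the oxygen O7, one hydrogen and a methylene group that leads to a para-fluorinated benzene ring. Two bonds must form, C9-C4 and C5-O7, and they close a six-membered ring of C4, C9, C8, C6, C5 and O7. In the drawn product C8-C6 rises to a double bond, while C9-C8, C6-C5 and C4-O7 each drop to a single bond.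

How hard should this step be? The forecaster reasoned that an unactivated aldehyde and an unsubstituted diene would react sluggishly without a Lewis acid. The forecaster thought that the fluorinated benzyl group on C4 would exert only a weak inductive pull and would do little for the barrier. The forecaster expected a further penalty in free energy from the freedom two molecules would lose on coming together.

And what should the saddle point look like? The forecaster expected C5-O7 to be the shorter of the two distances at the transition state because a bond to the smaller oxygen atom would be shorter in the product too. The forecaster pictured a central transition state with both new bonds partly formed.

We can now turn to the calculation, and to the exo transition state, where the reacting atoms form a ring of six. The optimised saddle point carries a single imaginary frequency of 544i cm-1, and the path has a single stage. Inside that mode, C9-C4 makes up 61% of the stretching of the two forming bonds in the imaginary mode, and C5-O7 makes up 39% of the stretching of the two forming bonds in the imaginary mode.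

Now the distances themselves, beginning with the carbon-carbon contact. The structure has a C9-C4 distance of 2.05 Å at the transition state. The forecast of 2.22 Å for C9-C4 turned out 0.17 Å too long. For the carbon-oxygen contact the geometry has a C5-O7 distance of 2.04 Å: the forecast of 2.05 Å for C5-O7 turned out 0.01 Å too long, which counts as a hit. Once the ring has closed, the path arrives at a C9-C4 distance of 1.53 Å at the product end of the path and a C5-O7 distance of 1.41 Å.

Charges are IAO charges and bond orders are Wiberg bond orders in the IAO basis, at B3LYP-D3(BJ)/def2-SVP. How far have the new bonds come at the saddle point? They carry a bond order of 0.47 for C9-C4 at the transition state and a bond order of 0.35 for C5-O7. The old skeleton is in motion as well, with a bond order of 1.42 for C9-C8, a bond order of 1.41 for C8-C6 and a bond order of 1.48 for C6-C5. The carbonyl link stands at a bond order of 1.45 for C4-O7. C9-C4 has made 47% of its change in bond order, and C5-O7 has made 36% of its change in bond order. The two forming bonds have made 42% of their change in bond order on average, and the structure has a synchronicity of 0.87 at the transition state. The blind forecast that the transition state would be central holds: this is a central transition state.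

What about charge in this structure? Partner A has given up 0.20 e of charge at the transition state, and partner B has taken up 0.20 e of charge at the transition state. C4 carries 0.28 e on C4 at the reactant end of the path and 0.16 e on C4 at the transition state. O7 carries -0.37 e on O7 at the reactant end of the path and -0.45 e on O7 at the transition state.

That leaves the energy. Unless the sentence names something else, read every energy as free energy (low modes after Grimme, 1 atm) at ωB97M-V/def2-TZVP on geometries from B3LYP-D3(BJ)/def2-SVP in the gas phase and every barrier as measured from the separated molecules. The step as a whole comes with a -8.7 kcal/mol reaction energy at ωB97M-V/def2-TZVP//B3LYP-D3(BJ)/def2-SVP in the gas phase, in free energy (low modes after Grimme, 1 atm), between the separate, relaxed molecules of the two sides.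

To see what the saddle point costs, we pull it apart into the shapes of the two partners and the contact between them. Partner A asks for 26.3 kcal/mol of electronic energy to distort partner A into its transition-state shape at B3LYP-D3(BJ)/def2-SVP in the gas phase. Partner B asks for 14.6 kcal/mol of electronic energy to distort partner B into its transition-state shape at B3LYP-D3(BJ)/def2-SVP in the gas phase. The contact between them brings an electronic interaction energy of -22.2 kcal/mol between the two distorted partners at the transition state at B3LYP-D3(BJ)/def2-SVP in the gas phase. The 26.3 kcal/mol of electronic energy to distort partner A, the 14.6 kcal/mol of electronic energy to distort partner B and the electronic interaction energy of -22.2 kcal/mol between them add up to the barrier of 18.7 kcal/mol in electronic energy above the separated molecules at B3LYP-D3(BJ)/def2-SVP in the gas phase.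

Last on the board is the climb in free energy. For this climb the calculation has a barrier of 41.2 kcal/mol at ωB97M-V/def2-TZVP//B3LYP-D3(BJ)/def2-SVP in the gas phase, in free energy (low modes after Grimme, 1 atm), above the separated molecules. The blind forecast of 33.0 kcal/mol for the barrier in free energy (low modes after Grimme, 1 atm) above the separated molecules at ωB97M-V/def2-TZVP//B3LYP-D3(BJ)/def2-SVP in the gas phase turned out 8.2 kcal/mol too low.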